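Reading the groups off the drawn reaction, `CCS[C:2]([N-:8][N+:6]#[C:5]C)=[O:3]>>CCS[c:2]1[n:8][n:6][c:5](C)[o:3]1`: C5 carries a methyl group, and C2 carries an ethylthio group, attached through its sulfur. As drawn, from left to right, this step is a ring closure of an N-acyl nitrile imine to a 1,3,4-oxadiazole.

Notes on the reactant. It is an open chain with no ring anywhere. Along the backbone the atoms run O3, C2, N8, N6, C5, which makes five atoms, with O3 at one end and C5 at the other. O3 is bonded to C2 alone, by a double bond. C2 has three neighbours: O3, N8 and the sulfur of the ethylthio group. N8 is joined to C2 and to N6 by single bonds and carries the formal minus charge. N6 carries the formal plus charge and is joined to C5 by a triple bond. C5 has two neighbours, N6 and the methyl carbon.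

Now the bond changes. C5-O3 forms, and it is the one bond that forms; none breaks as drawn. This new bond joins the two ends of the chain, so a five-membered ring closes. The other changes I read from the product written with localised bonds. C2-O3 drops to a single bond. N8-C2 rises to a double bond. C5-N6 goes from a triple bond to a double bond. The nitrogen-nitrogen bond is single on both sides.

What is new in the product, `CCS[c:2]1[n:8][n:6][c:5](C)[o:3]1`, is the ring of two carbons, two nitrogens and one oxygen, with O3 now bonded to both C2 and C5. No atom in it carries a formal charge. C2 still bears the ethylthio group and C5 the methyl group.

Both barriers count from the reactant at its lowest located minimum, at B3LYP-D3(BJ)/def2-SVP, with geometries and harmonic frequencies of that level, as an ideal gas at 298.15 K and 1 atm; in this class one molecule passes through the saddle point. Added here are the changes in zero-point energy and thermal enthalpy and the entropy term, which is minus the temperature times the change in entropy. This reaction's barrier: 9.6 kcal/mol in electronic energy, 10.4 kcal/mol in free energy; the correction is +0.8 kcal/mol. By itself the entropy term is +1.9 kcal/mol: on one molecule's way to the saddle point, translation and nearly all rotation stay as they were. In the 97 reactions counted for this class the median correction is +0.8 kcal/mol, four in five from +0.4 kcal/mol to +1.4 kcal/mol; here it lies inside that range. What to try on a further reaction of the class: add 0.8 kcal/mol, allow a margin of 0.6 kcal/mol; at least four cases in five stayed inside that. Here: 9.6 kcal/mol plus 0.8 kcal/mol makes 10.4 kcal/mol, against 10.4 kcal/mol computed: 0.0 kcal/mol apart, inside the margin.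

How often such an estimate holds was counted on some computed cases of the class; for further cases it may hold less often.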